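`N#Cc1cccc([C:1]2=[CH:9][CH2:2][CH2:6]2)c1>>N#Cc1cccc([C:1]([CH:9]=[CH2:2])=[CH2:6])c1`

`CC(C)C[C:1]1=[CH:9][CH2:2][CH2:6]1>>CC(C)C[C:1]([CH:9]=[CH2:2])=[CH2:6]`

The pair shown is made of two reactions of a single class: each time, from left to right as drawn, an electrocyclic ring opening of a cyclobutene.

Same skeleton in both: the left-hand side is a four-membered carbon ring with one double bond in it, and the right-hand side is an open chain of four carbons with two double bonds. The labels are shared as well. In the 3-cyanophenyl member and in the isobutyl member alike, the ring on the left runs C1, C9, C2, C6 and back to C1, with the double bond drawn between C1 and C9. On the right the chain reads C6, C1, C9, C2, with C6 and C2 as methylene ends. Bond changes, told once for both: C2-C6 breaks, and the ring is gone. C9-C1 drops to a single bond. C2-C9 rises to a double bond, and C1-C6 rises to a double bond. The one group that is changed sits on C1, on both sides, and C1 is an atom whose bonds change. In the 3-cyanophenyl member, C1 carries a benzene ring through one of its carbons, with the cyano group meta to that attachment. In the isobutyl member, C1 carries a methylene carbon, and the branching carbon with its two methyl groups stands one atom out from it.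

Neither the level nor the medium changes: each number is a reaction energy at B3LYP-D3(BJ)/def2-SVP in the gas phase; which member has the lower, that is the more negative, reaction energy is said only for differences above 1.0 kcal/mol; the same structures, optimised at B3LYP-D3(BJ)/def2-SVP, are used for both kinds of energy, and the harmonic frequencies come from that level; right-hand side less left-hand side, taken between the reactant and the product, each at its lowest located minimum: that is either member's reaction energy; the conditions behind a free energy are an ideal gas at 1 atm for each molecule, and 298.15 K.

The 3-cyanophenyl member has a reaction energy of -5.9 kcal/mol in electronic energy, the isobutyl member one of -9.1 kcal/mol, so that the isobutyl member lies 3.2 kcal/mol lower.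

Taken in free energy, the reaction energy is -6.9 kcal/mol in the 3-cyanophenyl member's case and -9.8 kcal/mol in the isobutyl member's: a difference of 2.9 kcal/mol, and the isobutyl member lies lower.

On paper, the isobutyl member's reaction forwards and the 3-cyanophenyl member's backwards add up to an exchange, whose energy is the isobutyl member's reaction energy less the 3-cyanophenyl member's.

The 3-cyanophenyl member's reaction energy shifts by -1.0 kcal/mol between electronic energy and free energy; the isobutyl member's shifts by -0.7 kcal/mol; the difference was -3.2 kcal/mol and becomes -2.9 kcal/mol: a change of 0.3 kcal/mol.

The count for this class covers 177 pairs built from 120 reactions: one reaction energy shifts by 1.2 kcal/mol and a pair's difference by 0.4 kcal/mol (median sizes); in eight pairs out of ten the difference changes by 0.7 kcal/mol at most; for the 114 pairs that can be ranked in electronic energy, the ranking in free energy is the same in 108, reversed in none and too close to call in 6; this pair was itself counted for the class.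

Given a further pair from this class, take the difference in free energy to be its value in electronic energy: within 0.7 kcal/mol of that value eight times out of ten; the ranking is kept in 108 of 114 ranked pairs; a difference changes by 0.4 kcal/mol in the median, a reaction energy on its own shifts by 1.2 kcal/mol: at least twice as much; the counts compare one setting with the other and give no verdict on the harmonic treatment.

In this pair the difference changes by 0.3 kcal/mol, within the rule's 0.7 kcal/mol; the isobutyl member stays the lower member, in electronic energy and in free energy.

How often such an estimate holds was counted on some computed cases of the class; for further cases it may hold less often.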